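What could the forecaster see? It had the structures, the two bonds that change, the level and the medium, and it had none of the calculated numbers. The reaction as drawn is `c1c(cc(cc1C(F)(F)F)Cn1[c:8](nc2cc(Cl)c(cc21)Cl)[Cl:4])C(F)(F)F.C[S-:2]>>n1(c2c(n[c:8]1[S:2]C)cc(c(Cl)c2)Cl)Cc1cc(C(F)(F)F)cc(C(F)(F)F)c1.[Cl-:4]`. The step is an attack of an anionic nucleophile at an aromatic carbon that bears a halogen. The substrate carries Cl4 on C8, the carbon bonded to both nitrogens of its ring, and S2 of the methanethiolate bears the negative charge. C8-S2 forms and C8-Cl4 breaks. How high does the barrier lie, and how long is each of these bonds at the transition state?

The forecaster reasoned that the unsubstituted ring nitrogen could take up negative charge on addition. It thought the chlorines on the benzo ring and the benzyl group would help by withdrawing electron density. The forecaster judged that the other ring nitrogen would donate into C8 and make the ring less electrophilic. The forecaster assumed that the partners would be well bound before reaction, and that part of that binding would be lost at the transition state. It argued that upsetting the imidazole ring would cost energy too. From all this the forecaster inferred a figure for the barrier. For C8-Cl4 the forecaster expected a stretch with the chloride only partly departed. For C8-S2 it expected a bond that would be well developed but somewhat longer than in the product.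

What do the numbers that can test all this rest on? Behind the energies and structures stands OrbMol v2, a neural network potential. One convention applies throughout: counting starts at the partners' complex, with gas-phase free energy (low modes after Grimme, 298 K, 1 atm).

How high, then, is the climb? The step has a barrier of 4.8 kcal/mol. The blind guess of 14.0 kcal/mol for the barrier turned out 9.2 kcal/mol too high. Just one starting arrangement and conformer of the partners was followed.

What of the energy of the step as a whole? It comes to a reaction energy of -41.1 kcal/mol from the first minimum to the last, the products lying together as one complex.

Lengths alone tell only part of the story of a bond, so what else has to be known? The charges and the Wiberg bond orders are from GFN2-xTB. The two changing bonds show a C8-S2 bond order of 0.26 at the saddle and a C8-Cl4 bond order of 0.95. Has charge moved between the partners? The methanethiolate has given up electron density at the saddle point, and the substrate has taken up electron density at the saddle point.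

The forming bond comes next, and it needs two pictures side by side. The optimised structures give C8-S2 at 1.74 Å at the path's end and C8-S2 at 2.59 Å in the transition state. The forecast of 2.13 Å for C8-S2 turned out 0.46 Å too short.

And the breaking bond? Its two geometries show C8-Cl4 of length 1.71 Å at the path's start and C8-Cl4 at 1.75 Å in the transition structure. The forecast of 1.98 Å for C8-Cl4 was 0.23 Å too long. The potential was fitted to ωB97M-V/def2-TZVPD. One shift fitted to DFT on like steps lowered the energy of the saddle point by three tenths of a kcal/mol.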